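Start where the forecaster started. It could see the two structures, the bonds that change, the level and the medium; it could see no number of the calculation. You get the same view: `CCc1cc(C)[c:2]([N:9]=[N+:3]=[N-:4])[n:6]c1>>CCc1cc(C)[c:2]2[n:6](c1)[n:4][n:3][n:9]2`

As drawn, from left to right, this step is an azide-tetrazole ring closure.

What can you read off the drawing? The azide chain N9, N3, N4 sits on C2, and C2 is bonded to the ring nitrogen N6. A methyl group stands on the ring carbon next to C2, and an ethyl group stands elsewhere on the ring. The one bond drawn as new is N6-N4, and nothing is drawn as broken. With it, the atoms C2, N6, N4, N3 and N9 make a five-membered ring fused to the six-membered ring.

What did the forecaster make of that? The forecaster reasoned that the azide chain would have to bend and rotate into the plane of the ring, and that this motion would be the main price of the barrier. The forecaster argued that the methyl group would push the azide toward the arrangement needed for closure, and that less would then be paid ahead of bond formation. And the look of the saddle point? The forecaster expected the open azide and the closed ring to lie close in energy. It reasoned that such a balance should make the transition state central. The forecaster expected N6-N4 at that point to be stretched well beyond its final length, yet well inside a nonbonded contact. The forecaster concluded with a figure for the barrier and a figure for that distance.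

Now leave the forecast and turn to the calculation. Unless the sentence names something else, read every energy as enthalpy at B3LYP-D3(BJ)/def2-TZVP on geometries from B3LYP-D3(BJ)/def2-SVP in the gas phase and every barrier as measured from the reactant at its lowest located minimum. Take the two ends of the path first: the calculation arrives at a reaction energy of -0.2 kcal/mol at B3LYP-D3(BJ)/def2-TZVP//B3LYP-D3(BJ)/def2-SVP in the gas phase, in enthalpy, between the reactant and the product, each at its lowest located minimum.

How high is the pass between them? The saddle point on this path has a single imaginary frequency of 261i cm-1. The climb to it comes out as an 18.5 kcal/mol barrier at B3LYP-D3(BJ)/def2-TZVP//B3LYP-D3(BJ)/def2-SVP in the gas phase, in enthalpy, above the reactant at its lowest located minimum. The blind forecast of 23.0 kcal/mol for the barrier in enthalpy above the reactant at its lowest located minimum at B3LYP-D3(BJ)/def2-TZVP//B3LYP-D3(BJ)/def2-SVP in the gas phase was 4.5 kcal/mol too high.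

Next, the geometry. Which distance does N6-N4 have at the crossing point? The closed ring has an N6-N4 distance of 1.35 Å at the product end of the path, and the optimised saddle point has an N6-N4 distance of 2.00 Å at the transition state. The forecast of 2.05 Å for N6-N4 was 0.05 Å too long, which counts as a hit.

How far have the electrons moved by then? Bond orders are Wiberg bond orders in the IAO basis and charges are IAO charges, at B3LYP-D3(BJ)/def2-SVP. Look at the two atoms that join. The ring nitrogen has N6 with a charge of -0.31 e at the reactant end of the path and then N6 with a charge of -0.18 e at the transition state. Its partner on the azide chain has N4 with a charge of -0.14 e at the reactant end of the path and then N4 with a charge of -0.08 e at the transition state.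

And the bonds themselves? Along the path the bonds change in one stage. At the saddle point you find N6-N4 with a bond order of 0.44 at the transition state, C2-N9 with a bond order of 1.16 and N3-N4 with a bond order of 2.09. N6-N4 has covered 36% of the way to its product bond order. As for where the saddle point lies on the path, the blind forecast that the transition state would be central does not hold: this is an early transition state.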